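The question is which bonds change when the two ketenes of `CCC(C)=[C:4]=[O:9].O=[C:2]=[CH:8]C(F)(F)F>>CC/C(C)=[C:4]1\[O:9][C:2](=O)[C@@H:8]1C(F)(F)F` combine, and what barrier the step carries.

C8-C4 forms and C2-O9 forms, and these are the two new bonds. C8-C2 drops to a single bond, and C4-O9 drops to a single bond. No atom leaves either partner, so everything drawn on the left reappears on the right.

One partner, `CCC(C)=[C:4]=[O:9]`, is a ketene with a methyl and an ethyl group on its terminal carbon. C4 is its central carbon, doubly bonded to that terminal carbon and to O9. The other partner, `O=[C:2]=[CH:8]C(F)(F)F`, is a ketene as well. C2 is its central carbon, doubly bonded to an unlabelled oxygen and to C8, and C8 is its terminal carbon, which carries one hydrogen and the trifluoromethyl group.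

Each partner thus brings one of its two cumulated double bonds into the reaction: the one between C4 and O9 on one side, the one between C8 and C2 on the other. The new bonds cross over between the partners: C8-C4 forms between the terminal carbon of one ketene and the central carbon of the other, and C2-O9 forms between the central carbon of the trifluoromethyl ketene and the oxygen of its partner.

Following the drawn product `CC/C(C)=[C:4]1\[O:9][C:2](=O)[C@@H:8]1C(F)(F)F` round, the ring runs C4, O9, C2, C8 and back to C4, a four-membered ring with O9 as its one oxygen. It is a lactone: C2 is the carbonyl carbon, and O9 is the ring oxygen bonded to it. C4 keeps its double bond to the carbon bearing the methyl and ethyl groups, now exocyclic on the ring, and C8 is a stereocentre bearing hydrogen and the trifluoromethyl group. Both new bonds belong to the same step, so there is one saddle point to ask about. That saddle point's height is what remains.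

Energies are electronic, at B3LYP-D3(BJ)/def2-SVP; the barrier is counted from the complex of the two partners; each number in a solvent rests on single points at the gas-phase geometries and is set against the gas phase; 0.5 kcal/mol or less counts as about the same. The calculation gives the step a barrier of 30.6 kcal/mol in the gas phase. For acetonitrile, the conductor-like model lowers the barrier by 0.2 kcal/mol; SMD lowers it by 0.5 kcal/mol: both count as about the same as in the gas phase. For toluene, the conductor-like model leaves the barrier unchanged to the tenth of a kcal/mol; SMD lowers it by 0.3 kcal/mol: both count as about the same as in the gas phase. Between the two solvents in the conductor-like model the barrier differs by 0.2 kcal/mol, which counts as about the same. Charges are IAO charges. As drawn, the labelled atoms are C4 and O9 of the ethyl methyl ketene and C2 and C8 of the trifluoromethyl ketene; C8-C4 forms, C2-O9 forms, C8-C2 drops to a single bond and C4-O9 drops to a single bond. Signs aside, the labelled atoms bear about as much charge at the transition state as at the reactant end of the path. Take 100 steps computed alike whose labelled atoms bear about as much charge, signs aside, at the transition state: acetonitrile in the conductor-like model lowers the barrier in 51 of them, leaves it about the same in 33 and raises it in 16; this step is among the 33 with about the same barrier; in SMD acetonitrile leaves this step's barrier about the same.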